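Take the starting structure, `CCO[C:5]([CH2:7][O:9][CH:4]=[CH2:6])=[CH2:1]`, and read off with me what sits on the reacting atoms. C5 carries an ethoxy group, the one group other than hydrogen on any of them. C1 is a methylene end, doubly bonded to C5. C7 is a methylene group between C5 and O9. C4 bears one hydrogen, and C6 is again a methylene end, doubly bonded to C4. What links the two halves of the molecule? O9, which is bonded to both C7 and C4.

Which bonds have to change? Walk round C1, C5, C7, O9, C4 and C6 and you have the whole event: `CCO[C:5]([CH2:7][O:9][CH:4]=[CH2:6])=[CH2:1]>>CCO[C:5](=[CH2:7])[CH2:1][CH2:6][CH:4]=[O:9]`. C6-C1 forms and O9-C7 breaks. C4-O9 rises to a double bond, and so does C7-C5. C6-C4 drops to a single bond, and so does C5-C1. What comes out is `[CH2:7]=[C:5]([CH2:1][CH2:6][CH:4]=[O:9])OCC`, with a carbonyl at C4 and the ethoxy group still on C5.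

Where is the fork, then? Both paths make and break exactly these bonds, from the same reactant to the same product. You tell them apart by name: the six reacting atoms form a ring at the transition state, a chair on one path and a boat on the other.

What would you expect from the structures alone? Here is what a forecaster expected with no number in sight. The forecaster reasoned that a chair would keep the breaking and forming bonds staggered and the two fragments apart. It expected that a boat would stack the fragments and eclipse their substituents at a cost in energy. The forecaster judged that the ethoxy group on C5 would point outward in both shapes and would lower both barriers alike. The forecaster reasoned that the bare hydrogens on C1, C6 and C7 would leave the intrinsic advantage of the chair undiminished. The forecaster thought that the chair path would have the lower barrier, and it guessed a figure for the gap.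

Unless something else is named, an energy here is an electronic energy at ωB97M-V/def2-TZVP on geometries from B3LYP-D3(BJ)/def2-SVP in the gas phase, and a barrier is counted from the reactant at its lowest located minimum. Concerning the order of the two paths, the blind forecast that the chair path would have the lower barrier holds: the barrier in electronic energy above the reactant at its lowest located minimum at ωB97M-V/def2-TZVP//B3LYP-D3(BJ)/def2-SVP in the gas phase on the chair path, 37.9 kcal/mol, is lower than that on the boat path, 40.9 kcal/mol. The blind forecast of 5.0 kcal/mol for the gap by which the chair path would lie below the other, both barriers taken in electronic energy above the reactant at its lowest located minimum at ωB97M-V/def2-TZVP//B3LYP-D3(BJ)/def2-SVP in the gas phase, came out 2.0 kcal/mol too large, which counts as a hit.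

Now follow each path to its saddle point, and keep one convention in mind: by bond order is meant the Wiberg bond order in the IAO basis, by charge the IAO charge, at B3LYP-D3(BJ)/def2-SVP. How far apart are the reacting atoms on the chair path? The optimised structure has lengths of 2.40 Å for C6-C1 and 1.91 Å for O9-C7 at the chair transition state. And which of the two bonds has moved on the farther? At the chair transition state, O9-C7 is further along than C6-C1, and the chair transition state is early.

Put the same questions to the boat path. Its saddle point shows lengths of 2.45 Å for C6-C1 and 1.94 Å for O9-C7 at the boat transition state. At the boat transition state, O9-C7 is further along than C6-C1, and the boat transition state is central.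

What do the two paths come to, then? The barrier in electronic energy above the reactant at its lowest located minimum at ωB97M-V/def2-TZVP//B3LYP-D3(BJ)/def2-SVP in the gas phase of the chair path lies 3.0 kcal/mol below that of the boat path. With that gap in hand, the chair path is favoured over the boat path, of the paths computed. And what about the two ends of the reaction, given that both paths share them? The reaction energy in electronic energy between the separate, relaxed molecules of the two sides at ωB97M-V/def2-TZVP//B3LYP-D3(BJ)/def2-SVP in the gas phase on the boat path, -18.9 kcal/mol, and that on the chair path, -18.9 kcal/mol, are about the same.

What sets the two transition states apart? Start with the forming bond, and set the two structures side by side. C6-C1 at the boat transition state, 2.45 Å, is longer than that bond at the chair transition state, 2.40 Å. And the charges on the atoms at the ends of the two bonds that form and break? The two paths are about the same in the charge on C6, the charge on O9, the charge on C7 and the charge on C1, all at the transition state.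

One last question for you: what do the barriers look like at the level of the geometries? The barrier in electronic energy above the reactant at its lowest located minimum at B3LYP-D3(BJ)/def2-SVP in the gas phase on the chair path, 31.4 kcal/mol, is lower than that on the boat path, 34.3 kcal/mol.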